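`Fc1ccc([C@@H:1]2[CH2:5][CH:8]=[N:3]2)cc1>>Fc1ccc(/[CH:1]=[N:3]/[CH:8]=[CH2:5])cc1`

`CO[C@@H:1]1[CH2:5][CH:8]=[N:3]1>>CO/[CH:1]=[N:3]/[CH:8]=[CH2:5]`

The two reactions shown share their class: either one, taken from left to right as drawn, is a four-electron ring opening of a 1-azetine.

The two structures differ in a single group: the 4-fluorophenyl member carries a 4-fluorophenyl ring on C1, where the methoxy member carries a methoxy group. The left-hand side of each reaction is a four-membered ring of three carbons and one nitrogen. Its ring atoms are C1, C5, C8 and N3, with C8 and N3 joined by a double bond. The right-hand side of each reaction is an open chain running through C1, N3, C8 and C5. The bond changes are the same in both members. C5-C1 breaks, so the ring is gone. N3-C1 rises to a double bond. C5-C8 rises to a double bond. C8-N3 drops to a single bond. In the 4-fluorophenyl member the group is bound to C1 through a ring carbon, and in the methoxy member through its oxygen. On the left-hand side the group stands directly on C1, a ring atom bonded to C5 and N3. On the right-hand side it stands on C1 again, now the chain end double-bonded to N3. The fluorine of the 4-fluorophenyl member stands on the ring carbon opposite the one bound to C1.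

Both reaction energies are defined alike: the difference between the reactant and the product, each at its lowest located minimum, with the left-hand side subtracted; two reaction energies within 1.0 kcal/mol of each other are too close to call; otherwise the more negative one is named as the lower; neither the level nor the medium changes: each number is a reaction energy at B3LYP-D3(BJ)/def2-SVP in the gas phase; the structures of reactants and products were optimised once, at B3LYP-D3(BJ)/def2-SVP, and their harmonic frequencies come from that level too; free energy is meant at 298.15 K, with each molecule as an ideal gas at 1 atm.

The reaction energies in electronic energy are -16.2 kcal/mol (the 4-fluorophenyl member) and -21.0 kcal/mol (the methoxy member); the two differ by 4.8 kcal/mol, with the methoxy member the lower.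

In free energy the reaction energy of the 4-fluorophenyl member is -17.0 kcal/mol and that of the methoxy member -22.1 kcal/mol; the two differ by 5.1 kcal/mol, with the methoxy member the lower.

The difference, the methoxy member's reaction energy less the 4-fluorophenyl member's, is itself a reaction energy: that of a formal exchange, the methoxy member's reaction run forwards and the 4-fluorophenyl member's run backwards.

From electronic energy to free energy, -0.8 kcal/mol is the shift of the 4-fluorophenyl member's reaction energy and -1.1 kcal/mol that of the methoxy member's; the difference between the two changes by 0.3 kcal/mol, from -4.8 kcal/mol to -5.1 kcal/mol.

For this class the count runs over 313 pairs, which draw on 264 reactions: one reaction energy shifts by 1.5 kcal/mol and a pair's difference by 0.4 kcal/mol (median sizes); in eight pairs out of ten the difference changes by 1.0 kcal/mol at most; 232 pairs can be ranked in electronic energy, and in free energy the ranking is unchanged in 198, reversed in none and lost, as too close, in 34; this pair is part of that count.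

For one more pair from the class, take the difference as it stands in electronic energy and use that value in free energy: eight pairs out of ten stay within 1.0 kcal/mol; in 198 of the 232 ranked pairs the lower member stays the same; for a single reaction energy the median shift is 1.5 kcal/mol, two times the difference's 0.4 kcal/mol or more; agreement between the two settings is counted; the accuracy of the harmonic treatment is a separate matter.

For this pair the rule is off by 0.3 kcal/mol, a miss within the 1.0 kcal/mol that covers eight pairs in ten; the methoxy member stays the lower member, in electronic energy and in free energy.

How often such an estimate holds was counted on some computed cases of the class; for further cases it may hold less often.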